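The first reactant, `Cl[C:6]#[N+:4][O-:1]`, is a chain of three reacting atoms. O1 carries the formal negative charge, N4 the positive one, and C6 at the other end bears a chlorine atom. The second reactant, `C/[CH:7]=[CH:8]\CO`, is an alkene with one hydrogen on each alkene carbon. C7 bears a methyl group, and C8 bears a hydroxymethyl group.

The product `C[C@H:7]1[C:6](Cl)=[N:4][O:1][C@H:8]1CO` shows what has to happen. C6-C7 forms and O1-C8 forms, so a ring closes. It holds O1, N4, C6, C7 and C8, five atoms as drawn. The triple bond C6-N4 drops to a double bond. The alkene bond C7-C8 drops to a single bond. The chlorine stays on C6, and the methyl and hydroxymethyl groups stay on their carbons.

Four things are open. How long are the two new bonds at the points along the way? Where on the path does the transition state lie? Do the bond changes come in one stage or in several? How high is the barrier?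

Two conventions are needed for what comes next. On energies, unless something else is named, an energy here is an electronic energy at B3LYP-D3(BJ)/def2-SVP in the gas phase, and a barrier is counted from the complex of the two partners. On bonding, the bond orders are of Wiberg's kind, in the IAO basis.

The place to begin is the reactant end of the path, and the thing to look at there is the pair of gaps between the ends of the three-atom chain and the two alkene carbons. In the calculation, at 3% of the stretch of the path in which the bonds change the electronic energy at B3LYP-D3(BJ)/def2-SVP in the gas phase is 6.9 kcal/mol above the complex of the two partners, with C6-C7 at 2.58 Å (bond order 0.07), O1-C8 at 2.73 Å (0.05).

The next thing to look at is the top of the energy profile, again through the same two gaps and their bond orders. Close to the top, at 25% of that stretch the energy is 9.7 kcal/mol, with C6-C7 at 2.27 Å (bond order 0.25), O1-C8 at 2.52 Å (0.16).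

Where does the transition state itself lie? The reacting atoms form a ring of five atoms there, and the transition state comes at 24% of the stretch of the path in which the bonds change. How is that position to be called? Judged by how far the bond changes have come, the transition state is early.

How many stages does the change of the bonds take? Along the path the bonds change in one stage.

Where does each new bond reach the middle of its own change? For the carbon-carbon bond, C6-C7 reaches half of its change at 42% of the stretch of the path in which the bonds change. For the carbon-oxygen bond, O1-C8 reaches half of its change at 55% of that stretch.

What remains is the height of the climb. The path's own profile has a barrier in electronic energy above the complex of the two partners at B3LYP-D3(BJ)/def2-SVP in the gas phase that comes to 9.7 kcal/mol. On the same geometries, a second computation yields a barrier in electronic energy above the complex of the two partners at ωB97M-V/def2-TZVP//B3LYP-D3(BJ)/def2-SVP in the gas phase that comes to 13.6 kcal/mol.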